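`CC(C)[C@@H:7]1[C:9](=O)[CH:1]=[C:3]1C(F)(F)F`

Ring opening, notes for later. C7 carries the isopropyl group and one hydrogen, C3 carries the trifluoromethyl group, C1 has one hydrogen, and C9 is the carbonyl carbon. In the ring, C7 sits between C9 and C3.

As drawn: `CC(C)[C@@H:7]1[C:9](=O)[CH:1]=[C:3]1C(F)(F)F>>CC(C)/[CH:7]=[C:3](/C(F)(F)F)[CH:1]=[C:9]=O`.

The step drawn here, read from left to right, is an electrocyclic ring opening of a cyclobutenone to a vinylketene.

C9-C7 breaks. C3-C7 rises to a double bond, C1-C3 drops to a single bond, and C9-C1 rises to a double bond.

How hard should this be, looking only at the structures? Opening the four-membered ring should help the climb to the saddle point. The forecaster mistakenly pictured the isopropyl group rotating outward and expected this to ease the barrier slightly, but in the step as drawn the group rotates inward, ending cis to the ketene unit. The trifluoromethyl group was thought to neither help nor hinder the developing ketene.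

For the open form, the forecaster reasoned that the gain from opening the ring would be offset by trading a carbon-carbon double bond conjugated with a ketone for a cumulated ketene. Substitution on the new alkene and the conjugated open framework should help that form somewhat. The forecaster concluded that the balance would be close to even and that the vinylketene would lie slightly above the cyclobutenone.

A note on the energies: unless something else is named, an energy here is an electronic energy at ωB97M-V/def2-TZVP on geometries from B3LYP-D3(BJ)/def2-SVP in the gas phase, and a barrier is counted from the minimum at the reactant end of the path.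

The calculation gives a 31.4 kcal/mol barrier in electronic energy above the minimum at the reactant end of the path at ωB97M-V/def2-TZVP//B3LYP-D3(BJ)/def2-SVP in the gas phase.

On the height of the climb, the blind forecast of 28.0 kcal/mol for the barrier in electronic energy above the minimum at the reactant end of the path at ωB97M-V/def2-TZVP//B3LYP-D3(BJ)/def2-SVP in the gas phase was 3.4 kcal/mol too low.

Now the other kinds of energy for this same saddle point. Zero-point energy comes next, with a 29.6 kcal/mol barrier in electronic energy with zero-point energy above the minimum at the reactant end of the path at ωB97M-V/def2-TZVP//B3LYP-D3(BJ)/def2-SVP in the gas phase.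

The next quantity is the heat content of the saddle point minus that of the minimum it is counted from. On that measure the step has a 29.7 kcal/mol barrier in enthalpy above the minimum at the reactant end of the path at ωB97M-V/def2-TZVP//B3LYP-D3(BJ)/def2-SVP in the gas phase.

Free energy brings a 29.2 kcal/mol barrier in free energy (harmonic, 1 atm) above the minimum at the reactant end of the path at ωB97M-V/def2-TZVP//B3LYP-D3(BJ)/def2-SVP in the gas phase.

Treating the low modes separately brings a 29.4 kcal/mol barrier in free energy (low modes after Grimme, 1 atm) above the minimum at the reactant end of the path at ωB97M-V/def2-TZVP//B3LYP-D3(BJ)/def2-SVP in the gas phase.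

Changing the standard state gives a 29.2 kcal/mol barrier in free energy (harmonic, 1 M) above the minimum at the reactant end of the path at ωB97M-V/def2-TZVP//B3LYP-D3(BJ)/def2-SVP in the gas phase.

With both changes in place, the step has a 29.4 kcal/mol barrier in free energy (low modes after Grimme, 1 M) above the minimum at the reactant end of the path at ωB97M-V/def2-TZVP//B3LYP-D3(BJ)/def2-SVP in the gas phase.

Now the level of theory: on the geometries optimised at B3LYP-D3(BJ)/def2-SVP, the saddle point's and those of the minima on both sides, the barrier in electronic energy above the minimum at the reactant end of the path in the gas phase comes to 28.6 kcal/mol at B3LYP-D3(BJ)/def2-SVP, 28.7 kcal/mol at B3LYP-D3(BJ)/6-31G(d), 31.1 kcal/mol at M06-2X/6-311+G(d,p), 29.7 kcal/mol at PBE0-D3(BJ)/def2-TZVP and 31.4 kcal/mol at ωB97M-V/def2-TZVP.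

Taking them in turn, set against B3LYP-D3(BJ)/def2-SVP, B3LYP-D3(BJ)/6-31G(d)//B3LYP-D3(BJ)/def2-SVP moves the barrier, counted from the minimum at the reactant end of the path, by 0.1 kcal/mol, which counts as about the same, both in electronic energy in the gas phase.

Next, set against B3LYP-D3(BJ)/def2-SVP, PBE0-D3(BJ)/def2-TZVP//B3LYP-D3(BJ)/def2-SVP raises the barrier, counted from the minimum at the reactant end of the path, by 1.1 kcal/mol, both in electronic energy in the gas phase.

Then, set against B3LYP-D3(BJ)/def2-SVP, M06-2X/6-311+G(d,p)//B3LYP-D3(BJ)/def2-SVP raises the barrier, counted from the minimum at the reactant end of the path, by 2.5 kcal/mol, both in electronic energy in the gas phase.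

Where does the step lead? It ends at the open form `CC(C)/C=C(\C=C=O)C(F)(F)F`.

The ring opening shows a reaction energy of -5.7 kcal/mol in electronic energy between the minima at the two ends of the path at B3LYP-D3(BJ)/def2-SVP in the gas phase.

The same step has a reaction energy of -4.3 kcal/mol in electronic energy between the minima at the two ends of the path at ωB97M-V/def2-TZVP//B3LYP-D3(BJ)/def2-SVP in the gas phase.

The blind forecast of 3.0 kcal/mol for the reaction energy in electronic energy between the minima at the two ends of the path at ωB97M-V/def2-TZVP//B3LYP-D3(BJ)/def2-SVP in the gas phase was 7.3 kcal/mol too high.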